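`CNC(=O)/C=C(\c1ccccc1)c1ccc2n[c:7]([NH2:3])[c:5](-[c:2]3[cH:1]cc(F)c(F)[c:10]3[F:8])[n:4]2[cH:6]1`

The part that moves is the bond C5-C2, and your question, what it costs to spin the fluorinated ring about that bond, starts there. Here is the whole molecule: `CNC(=O)/C=C(\c1ccccc1)c1ccc2n[c:7]([NH2:3])[c:5](-[c:2]3[cH:1]cc(F)c(F)[c:10]3[F:8])[n:4]2[cH:6]1`. On one side of C5-C2 sits a benzene ring carrying fluorines. On the other sits a fused ring system with nitrogen at the ring junction, and C5 shares one of its rings with C7. What happens here is a biaryl-type turn through the plane. The far end of the fused system carries an alkene with a phenyl ring and a methyl amide, and these groups lie away from the turning bond. A neural network potential named OrbMol v2 yielded both energies and geometries. Now read the drawing outward from the turning bond. Around C5-C2, C10 bears a fluorine, C1 bears a hydrogen, C7 bears an amino group and N4 belongs to a fused ring. Pair those neighbours across the bond and you have the route. In the flat form C7 lines up with C1, and N4 with C10. Keep an eye on the labels: H3 sits on the amino nitrogen, H6 on the ring carbon bonded to N4, and H1 and F8 on the other ring.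

The drawing leaves several things open. How far do the rings stand from flat at each end of the turn, and how flat do they get on the way? How tight are the contacts on each side as the groups pass? Does the angle at C5 open, and does the turning bond stretch? What is the barrier, and do the two ends differ in energy?

Take the overall shape first. The twist of one ring against the other moves from about 50° through 5° at the saddle to about 55°. At the saddle point the dihedral angle C7-C5-C2-C10 comes to 175°. Now look at each side of the passage. Where C7 passes C1, the nearest approach is H3···H1 at 1.94 Å. Where N4 passes C10, H6···F8 closes to 1.91 Å in the transition structure. The potential approximates ωB97M-V/def2-TZVPD. The framework around the bond gives these readings. The angle C7-C5-C2 passes from 130° through 127° in the transition state to 131°. C5-C2 moves from 1.46 Å in the first minimum to 1.48 Å in the transition structure and to 1.46 Å in the second minimum. That leaves the energies. Gas-phase electronic energy is meant, measured from the starting form. The whole turn faces an 11.1 kcal/mol barrier. The path began from one starting conformer. End minus start is 0.3 kcal/mol, too little to call one the lower. A second flat form, C7 beside C10, was left out.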